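`[CH:8]#[N+:4][O-:2].CS[CH:9]=[CH2:3]>>CS[C@H:9]1[CH:8]=[N:4][O:2][CH2:3]1`

`COc1ccc([C:8]#[N+:4][O-:2])cc1.CS[CH:9]=[CH2:3]>>COc1ccc([C:8]2=[N:4][O:2][CH2:3][C@H:9]2SC)cc1`

One class holds both reactions shown: taken from left to right as drawn, either one is a 1,3-dipolar cycloaddition of a nitrile oxide to an alkene.

The hydrogen member and the 4-methoxyphenyl member share one alkene: C9 is double-bonded to the methylene carbon C3 and carries a methylthio group. With it on the left-hand side of each member stands a nitrile oxide, in which C8 is triple-bonded to N4 and N4 is bonded to O2, with a formal positive charge on N4 and a formal negative charge on O2. The right-hand side of each member is one neutral molecule holding a five-membered ring, in the sequence C8, N4, O2, C3, C9. Two bonds are new there. C8-C9 forms, linking the nitrile oxide carbon to the sulfur-bearing alkene carbon. O2-C3 forms, linking the oxygen to the methylene end. C9-C3 drops to a single bond. C8-N4 is triple on the left-hand side and double on the right-hand side. The formal charges are gone. Every pair of atoms bonded on the left-hand side stays bonded on the right-hand side.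

The one group that is changed stands on C8, an atom whose bonds change, on both sides of each reaction; on the right-hand side C8 is the ring atom next to C9 and N4. In the hydrogen member, C8 carries a hydrogen atom. In the 4-methoxyphenyl member, C8 carries a benzene ring through one ring carbon, and the methoxy group sits on the ring carbon opposite that one, away from every atom whose bonds change.

Both reaction energies are defined alike: the difference between the separate, relaxed molecules of the two sides, with the left-hand side subtracted; the four numbers rest on the structures optimised at B3LYP-D3(BJ)/def2-SVP; lower means more negative or less positive, and a lower member is named only where the two differ by more than 1.0 kcal/mol; what is compared throughout is the electronic reaction energy in the gas phase.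

At B3LYP-D3(BJ)/def2-SVP, -41.3 kcal/mol is computed as the reaction energy of the hydrogen member, -42.6 kcal/mol as that of the 4-methoxyphenyl member; the 4-methoxyphenyl member's reaction energy is the lower of the two, by 1.3 kcal/mol.

Taken at ωB97M-V/def2-TZVP, the reaction energy is -47.0 kcal/mol in the hydrogen member's case and -47.7 kcal/mol in the 4-methoxyphenyl member's: too close to call, the difference being 0.7 kcal/mol.

The 4-methoxyphenyl member's reaction energy less the hydrogen member's equals the energy of an exchange on paper, in which the 4-methoxyphenyl member's reaction runs forwards and the hydrogen member's backwards.

The hydrogen member's reaction energy shifts by -5.7 kcal/mol between B3LYP-D3(BJ)/def2-SVP and ωB97M-V/def2-TZVP; the 4-methoxyphenyl member's shifts by -5.1 kcal/mol: the difference goes from -1.3 kcal/mol to -0.7 kcal/mol, a change of 0.6 kcal/mol.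

For 865 pairs from 961 reactions of the class, signs aside, the median is 7.1 kcal/mol for a reaction energy's shift and 0.5 kcal/mol for a difference's change, and 1.1 kcal/mol bounds the change in eight pairs out of ten; for the 624 pairs that can be ranked at B3LYP-D3(BJ)/def2-SVP, the ranking at ωB97M-V/def2-TZVP is the same in 542, reversed in none and too close to call in 82; this pair is part of that count.

In the case of one more pair from this class, the difference at B3LYP-D3(BJ)/def2-SVP is kept as the estimate at ωB97M-V/def2-TZVP, with 1.1 kcal/mol either way covering eight cases out of ten; of the 624 ranked pairs the ranking survives in 542; the 0.5 kcal/mol of a difference compares with 7.1 kcal/mol for a reaction energy on its own: at least double; the 1.1 kcal/mol reflects how the differences scatter, not how accurate either level is.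

The rule, applied to this pair, misses by 0.6 kcal/mol, within the 1.1 kcal/mol allowed; and a ranking is possible at B3LYP-D3(BJ)/def2-SVP (the 4-methoxyphenyl member lower) but not at ωB97M-V/def2-TZVP.

How often such an estimate holds was counted on some computed cases of the class; for further cases it may hold less often.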